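On the left of `[F:9][C:4][F:1].CC(C)(c1c(F)c(F)c(F)c(F)c1F)[C:5]#[CH:8]>>CC(C)(c1c(F)c(F)c(F)c(F)c1F)[C:5]1=[CH:8][C@:4]1([F:9])[F:1]`, C4 carries two fluorine atoms, F9 and F1, and no other group. The alkyne beside it ends in C8, which bears one hydrogen, and its other carbon, C5, bears a quaternary carbon. That quaternary carbon holds two methyl groups and a pentafluorophenyl group: a six-membered ring with a fluorine atom on each of five ring carbons, the sixth ring carbon being the point of attachment. So C5 is the alkyne carbon with a carbon substituent, and C8 is the alkyne carbon with hydrogen. As drawn, from left to right, this step is an addition of a singlet carbene to an alkyne (a cyclopropene forms).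

The reacting atoms are C4, C5 and C8. On the left, C4 has no bond to either alkyne carbon. Two bonds form, C4-C8 and C4-C5, and both new bonds end at C4, which is bonded to two atoms on the left and to four on the right. C8-C5, a triple bond in the alkyne, is a double bond in the product. Nothing leaves in the drawing: every atom of both reactants stands in the one product. That product holds a three-membered ring of C4, C5 and C8 with the double bond inside the ring; C4 is the saturated ring atom and bears F9 and F1, C8 bears its hydrogen, and C5 bears the quaternary carbon. The quaternary carbon, its two methyl groups and the pentafluorophenyl group are drawn alike on both sides.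

Geometries from B3LYP-D3(BJ)/def2-SVP; on them electronic energies in the gas phase, barriers from the separated molecules. 3.1 kcal/mol at B3LYP-D3(BJ)/def2-SVP, 10.2 kcal/mol at ωB97M-V/def2-TZVP: this step's barrier moves by +7.1 kcal/mol between the two. Its class, 46 steps computed alike, has a median of +6.7 kcal/mol for that change, with eight of ten from +5.7 kcal/mol to +7.3 kcal/mol: this step lies inside that span. Add the class's median to a barrier at B3LYP-D3(BJ)/def2-SVP: in eight of ten or more of these steps the sum lay within 1.0 kcal/mol of the barrier at ωB97M-V/def2-TZVP; on a next step of the class allow for as much. On this step itself 3.1 kcal/mol with the median added gives 9.8 kcal/mol, 0.4 kcal/mol from the 10.2 kcal/mol at ωB97M-V/def2-TZVP: within that allowance; with nothing added the two barriers lie 7.1 kcal/mol apart; this step is itself among the 46 steps counted.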